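`CC(C)(C)[N+:4](=[CH2:2])[O-:6].CS[C:1]#[CH:3]`

Before any number is quoted, what actually changes? The reacting atoms C1, C3, O6, N4 and C2 make up a ring of five atoms at the transition state. One reactant is `[CH2:2]=[N+:4]([O-:6])C(C)(C)C`, with a formal positive charge on N4 and a formal negative charge on O6. The other is `[CH:3]#[C:1]SC`, whose C1 carries the methylthio group while C3 carries a hydrogen. C2-C1 forms and O6-C3 forms. C2-N4 drops to a single bond, and the triple bond C1-C3 is drawn as a double bond in `CSC1=CON(C(C)(C)C)C1`.

How high is the saddle point of this step? That question has no answer until three others are settled: which kind of energy, which standard state, and which zero? A convention is needed, and here energies are given in electronic energy at ωB97M-V/def2-TZVP//B3LYP-D3(BJ)/def2-SVP in the gas phase, unless something else is named, and a barrier is counted from the separated molecules. On those terms the computed result is a barrier of 10.2 kcal/mol in electronic energy above the separated molecules at ωB97M-V/def2-TZVP//B3LYP-D3(BJ)/def2-SVP in the gas phase.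

What does the vibrational ground state add? With it included, the climb comes out as a barrier of 11.5 kcal/mol in electronic energy with zero-point energy above the separated molecules at ωB97M-V/def2-TZVP//B3LYP-D3(BJ)/def2-SVP in the gas phase. And thermal energy? The same saddle point then stands at a barrier of 11.0 kcal/mol in enthalpy above the separated molecules at ωB97M-V/def2-TZVP//B3LYP-D3(BJ)/def2-SVP in the gas phase.

What happens once two molecules have to become one species in free energy? The harmonic treatment yields a barrier of 23.8 kcal/mol in free energy (harmonic, 1 atm) above the separated molecules at ωB97M-V/def2-TZVP//B3LYP-D3(BJ)/def2-SVP in the gas phase. The size of that step can also be checked at the level of the geometry, where going from electronic energy to free energy (harmonic, 1 atm) at B3LYP-D3(BJ)/def2-SVP in the gas phase raises the barrier, counted from the separated molecules, by 13.6 kcal/mol.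

Can the softest vibrations be trusted as harmonic oscillators? The treatment after Grimme places the entropy of each vibration between that of a harmonic oscillator and that of a free rotor, closer to the rotor the softer the vibration is, while zero-point energy and enthalpy stay harmonic. Handled this way, the step has a barrier of 24.7 kcal/mol in free energy (low modes after Grimme, 1 atm) above the separated molecules at ωB97M-V/def2-TZVP//B3LYP-D3(BJ)/def2-SVP in the gas phase.

Which standard state was meant? Changing it alone, with the same handling of the soft vibrations, leads to a barrier of 22.8 kcal/mol in free energy (low modes after Grimme, 1 M) above the separated molecules at ωB97M-V/def2-TZVP//B3LYP-D3(BJ)/def2-SVP in the gas phase.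

The last thing to know is the zero. Do the two partners meet as free molecules, or do they start from the complex that they form? Counting from that complex, the calculation finds a barrier of 15.3 kcal/mol in electronic energy above the complex of the two partners at ωB97M-V/def2-TZVP//B3LYP-D3(BJ)/def2-SVP in the gas phase. In free energy the same zero brings a barrier of 17.1 kcal/mol in free energy (low modes after Grimme, 1 atm) above the complex of the two partners at ωB97M-V/def2-TZVP//B3LYP-D3(BJ)/def2-SVP in the gas phase. How far apart do the two zeros lie at the level of the geometry itself? There, counted from the complex of the two partners the barrier in electronic energy at B3LYP-D3(BJ)/def2-SVP in the gas phase is 7.0 kcal/mol higher than counted from the separated molecules. The depth of the complex is no sharp number here: in a double-zeta basis close partners borrow each other's basis functions, and that lowers both the complex and the transition state by a few kcal/mol against the separated molecules.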